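`CO[C:4]1=[N:3][C@H:9](O[Si](C)(C)C)[CH2:7]1`

C7-C9 must break, C7-C4 and N3-C9 must each rise to a double bond, and C4-N3 must drop to a single bond: these are the demands of `CO[C:4]1=[N:3][C@H:9](O[Si](C)(C)C)[CH2:7]1>>CO[C:4](/[N:3]=[CH:9]/O[Si](C)(C)C)=[CH2:7]`. As drawn, from left to right, this step is a four-electron ring opening of a 1-azetine. Take nothing on trust, and read the left side atom by atom. The ring holds four atoms: C4, N3, C9 and C7. C4 carries the methoxy group and is doubly bonded to N3. C9 carries the trimethylsilyloxy group and one hydrogen, and it is a stereocentre as drawn. C7 is a methylene that links C9 to C4. Now the right side, checked the same way. The ring is gone, and the chain runs from the methylene end C7 through C4 and N3 to C9. C4 still holds the methoxy group. C9 still holds the trimethylsilyloxy group and one hydrogen, and it is doubly bonded to N3. No atom has left and none has come in: both sides hold the same atoms. Only C7-C9 is lost outright; the other three bonds change their order.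

Two conventions come next. Barriers are counted from the minimum at the reactant end of the path; unless something else is named they are given in electronic energy, in the gas phase, at B3LYP-D3(BJ)/def2-SVP. By bond order is meant the Wiberg bond order in the IAO basis.

Start with the bond that is lost. Where does C7-C9 stand near the start of the change? At 4% of the stretch of the path in which the bonds change the electronic energy at B3LYP-D3(BJ)/def2-SVP in the gas phase is 7.7 kcal/mol above the minimum at the reactant end of the path, with C7-C9 at 1.68 Å (bond order 0.90). Where, on the way to breaking C7-C9, does the transition state lie? The transition state lies at 45% of the stretch of the path in which the bonds change. How high must the path go to get C7-C9 across that point? The calculation finds a barrier of 23.2 kcal/mol in electronic energy above the minimum at the reactant end of the path at B3LYP-D3(BJ)/def2-SVP in the gas phase. Beside it stands a barrier of 27.3 kcal/mol in electronic energy above the minimum at the reactant end of the path at ωB97M-V/def2-TZVP//B3LYP-D3(BJ)/def2-SVP in the gas phase. How far have C4-N3 and N3-C9 come by then? Judged by how far the bond changes have come, the transition state is central. How many stages does the path take through C7-C4 and N3-C9? The path has a single stage. And how much of C7-C9 remains beyond the transition state? At 49% of the stretch of the path in which the bonds change the electronic energy at B3LYP-D3(BJ)/def2-SVP in the gas phase is 22.9 kcal/mol above the minimum at the reactant end of the path, with C7-C9 at 2.15 Å (bond order 0.45). The point at 49% of that stretch is not the path's end: its energy stands 30.1 kcal/mol above the minimum at the product end of the path. The step comes out with a -7.2 kcal/mol reaction energy in electronic energy between the minima at the two ends of the path at B3LYP-D3(BJ)/def2-SVP in the gas phase.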